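`CN(C)C(=O)C[CH2:7][C:4](=O)[N:6]=[N+:5]=[N-:9]>>CN(C)C(=O)C[CH2:7][N:6]=[C:4]=O.[N:5]#[N:9]`

`COC(=O)OC[CH2:7][C:4](=O)[N:6]=[N+:5]=[N-:9]>>COC(=O)OC[CH2:7][N:6]=[C:4]=O.[N:5]#[N:9]`

The two reactions drawn here belong to one class: read from left to right, each is a Curtius rearrangement.

The single change between the two structures is the group at the open end of the chain. The dimethylcarbamoyl member has a carbonyl carbon bonded to the chain, with a dimethylamino nitrogen on that carbonyl. The methoxycarbonyloxy member has an oxygen bonded to the chain, then a carbonyl carbon with a methoxy group on it. Everything else is shared. Each molecule is an acyl azide with two methylene carbons in its chain: the changed group stands on one, and the other, C7, is bonded to the carbonyl carbon C4. C4 holds the azide unit through N6, and N5 and N9 complete it. In both reactions C7-C4 breaks and C7-N6 forms, which passes the carbon chain from carbon to nitrogen. N6-N5 breaks in the same step. C4-N6 rises to a double bond, and N5-N9 becomes the triple bond of dinitrogen. The changed group is bonded to none of these atoms: it stands on the methylene next to C7, with two bonds between its first atom and C7. The products are dinitrogen and an isocyanate, in which N6 links C7 to C4 and C4 keeps its oxygen.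

No lower barrier is named where the two lie within 1.0 kcal/mol; both members' barriers are counted from the reactant at its lowest located minimum; the kind of energy and the level stay the same throughout: electronic energy, at B3LYP-D3(BJ)/def2-SVP; each structure is the one optimised in the gas phase, with the solvent model added by a single-point calculation.

For the dimethylcarbamoyl member the barrier in the gas phase is 38.7 kcal/mol, for the methoxycarbonyloxy member it is 37.3 kcal/mol; the gap is 1.4 kcal/mol, and the lower barrier is the methoxycarbonyloxy member's.

The dimethylcarbamoyl member's barrier stands at 38.4 kcal/mol and the methoxycarbonyloxy member's at 36.2 kcal/mol in a conductor-like polarizable continuum model of toluene: the two lie 2.2 kcal/mol apart, and the methoxycarbonyloxy member has the lower barrier.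

Set against the gas phase, the conductor-like model of toluene moves the dimethylcarbamoyl member's barrier by -0.3 kcal/mol and the methoxycarbonyloxy member's by -1.1 kcal/mol: the gap (the methoxycarbonyloxy member's barrier less the dimethylcarbamoyl member's) goes from -1.4 kcal/mol to -2.2 kcal/mol and so moves by 0.8 kcal/mol.

Taking the counted pairs of the class together, 238 pairs of 183 reactions, barriers move by 0.8 kcal/mol in the median, gaps by 0.1 kcal/mol, each taken without its sign; in eight of ten pairs the gap moves by 0.3 kcal/mol at most; taken over the 100 pairs whose gap is called in the gas phase: the same order in the conductor-like model of toluene in 91, the other order in none, too close to call in 9; the class's count takes in this pair too.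

When a further pair of the class is taken up, what the gap is in the gas phase serves as the estimate in the conductor-like model of toluene, and eight of ten stay within 0.3 kcal/mol of that; against a gap's 0.1 kcal/mol, a barrier's own median move is 0.8 kcal/mol: twice as much or more; none of these numbers says how accurate the continuum model is.

Worked on this pair: a move of 0.8 kcal/mol, beyond the allowance of 0.3 kcal/mol; the methoxycarbonyloxy member has the lower barrier in the gas phase and in the conductor-like model of toluene alike: the order holds.

How often such an estimate holds was counted on some computed cases of the class; for further cases it may hold less often.

Outside that comparison, on the same geometries, the more reliable ωB97M-V/def2-TZVP gives gas-phase barriers of 30.2 kcal/mol for the dimethylcarbamoyl member and 28.9 kcal/mol for the methoxycarbonyloxy member.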